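`O=[c:4]1[o:7][c:9](-c2ccc(C(F)F)cc2)[n:3][s:8]1`

The reactant is a five-membered ring. Around it run C4, O7, C9, N3 and S8. C4 carries the exocyclic carbonyl oxygen and stands between O7 and S8. C9 stands between O7 and N3 and bears the aryl ring, which holds a difluoromethyl group at its para position. S8 and N3 are joined to each other. The reaction as drawn is `O=[c:4]1[o:7][c:9](-c2ccc(C(F)F)cc2)[n:3][s:8]1>>O=[C:4]=[O:7].FC(F)c1ccc([C:9]#[N+:3][S-:8])cc1`. As drawn, from left to right, this step is a loss of carbon dioxide from a 1,3,4-oxathiazol-2-one to a nitrile sulfide. The two bonds that break are C9-O7 and S8-C4, so the ring comes apart into two fragments.

The forecaster reasoned that both breaking bonds were ring bonds, so the step should run through a single transition state with no discrete intermediate. The forecaster judged the barrier from the two products; carbon dioxide should be a strong sink, and the nitrile sulfide should be a reactive dipole of high energy. The forecaster reasoned that S8-C4 should stretch first because it should be the longer and weaker ring bond and the carbonyl oxygen should take up electron density. C9-O7 would follow as the carbon dioxide fragment completed itself. The forecaster concluded that the transition state should be central because the product side would not lie strongly downhill and both bonds would have to stretch substantially.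

Unless something else is named, an energy here is an electronic energy at B3LYP-D3(BJ)/def2-SVP in the gas phase, and a barrier is counted from the minimum at the reactant end of the path. Bond orders are Wiberg bond orders in the IAO basis and charges are IAO charges. Attention goes to C9-O7 and S8-C4: at 23% of the stretch of the path in which the bonds change the electronic energy at B3LYP-D3(BJ)/def2-SVP in the gas phase is 23.5 kcal/mol above the minimum at the reactant end of the path, with C9-O7 at 1.72 Å (bond order 0.68), S8-C4 at 2.00 Å (0.80).

Where does the transition state lie? The transition state lies at 49% of the stretch of the path in which the bonds change. How high is the barrier? The calculation gives a 42.2 kcal/mol barrier in electronic energy above the minimum at the reactant end of the path at ωB97M-V/def2-TZVP//B3LYP-D3(BJ)/def2-SVP in the gas phase. Beside it stands a 34.3 kcal/mol barrier in electronic energy above the minimum at the reactant end of the path at B3LYP-D3(BJ)/def2-SVP in the gas phase. The blind forecast of 32.0 kcal/mol for the barrier in electronic energy above the minimum at the reactant end of the path at B3LYP-D3(BJ)/def2-SVP in the gas phase lies 2.3 kcal/mol under the calculated value. On the position of the saddle point, the blind forecast that the transition state would be central does not hold: judged by how far the bond changes have come at the transition state, 62% on average (under 40% early, over 60% late), the transition state is late; the per cent of the stretch says where it lies on the way, which is another measure.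

Do C9-O7 and S8-C4 change together or one after the other? The blind forecast that S8-C4 would change before C9-O7 along the path does not hold: along the path C9-O7 changes before S8-C4. C9-O7 is half changed at 33% of the stretch of the path in which the bonds change, and S8-C4 is half changed at 48% of that stretch. The blind forecast that the path would run in one stage holds: along the path the bonds change in one stage.

Beyond the saddle point, C9-O7 and S8-C4 are again the bonds to read: at 75% of the stretch of the path in which the bonds change the electronic energy at B3LYP-D3(BJ)/def2-SVP in the gas phase is 28.2 kcal/mol above the minimum at the reactant end of the path, with C9-O7 at 2.29 Å (bond order 0.07), S8-C4 at 2.47 Å (0.24). The point at 75% of that stretch is not the path's end: its energy stands 19.6 kcal/mol above the minimum at the product end of the path. The calculation closes with a reaction energy in electronic energy between the minima at the two ends of the path at B3LYP-D3(BJ)/def2-SVP in the gas phase that comes to 8.6 kcal/mol. On the same geometries the more reliable ωB97M-V/def2-TZVP gives this step a reaction energy of +17.8 kcal/mol.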